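What happens when this nitrile oxide meets this aldehyde, and how high is the barrier of that step?

Take the groups on and next to the reacting atoms, as drawn in `FC(F)(F)[C:6]#[N+:1][O-:2].C[C@H](Br)[CH:7]=[O:9]>>C[C@H](Br)[C@@H:7]1[O:2][N:1]=[C:6](C(F)(F)F)[O:9]1`. In the first molecule, C6 bears a trifluoromethyl group and is triply bonded to N1. N1 carries a formal positive charge and is joined to O2, which carries a formal negative charge. In the second molecule, C7 is the aldehyde carbon: it bears one hydrogen and is doubly bonded to O9. Next to C7 stands a stereocentre with a bromine, a methyl group and a hydrogen.

As drawn, from left to right, this step is a 1,3-dipolar cycloaddition of a nitrile oxide to a carbonyl group.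

Two bonds form in this step, C6-O9 and O2-C7, one at each end of the nitrile oxide. C6-N1 goes from a triple bond to a double bond as drawn, and O9-C7 drops to a single bond. The product is a five-membered ring of C7, O2, N1, C6 and O9, with no formal charges. In that ring, C7 bears two oxygens and is a new stereocentre, and C6 bears O9 and a double bond to N1.

The two barriers are taken from the separated molecules; one level serves throughout, B3LYP-D3(BJ)/def2-SVP, for geometries and harmonic frequencies too; free energies are for ideal gases at 1 atm each, 298.15 K; in this class two molecules meet at the saddle point.

From electronic to Gibbs free energy a barrier adds three changes: zero-point energy, thermal enthalpy, and entropy times minus the temperature.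

A correction of +13.4 kcal/mol leads from this step's barrier of 12.0 kcal/mol in electronic energy to 25.4 kcal/mol in free energy.

At the saddle point the two partners travel and tumble as one body; the free motion that is lost shows in the entropy term, +13.2 kcal/mol by itself.

In the 69 steps counted for this class the median correction is +13.7 kcal/mol, four in five from +12.7 kcal/mol to +14.7 kcal/mol; this step's correction lies inside that range.

Adding 13.7 kcal/mol to the electronic barrier of each of these steps gave the one in free energy to within 1.0 kcal/mol in at least four cases in five: the margin to keep.

Applied here the rule yields 25.7 kcal/mol, the calculation 25.4 kcal/mol; that leaves 0.3 kcal/mol, which is inside the margin.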